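What comes apart in this bicyclic molecule, and what stands on each side of the step?

Start with the groups, straight from the drawing, `C[C@:8]12[C@@H](C(F)(F)F)[C@H](C=O)[C@H:5]([CH:4]=[N:2]1)[N:9]=[N:7]2>>C[C:8]1=[N:2][CH:4]=[CH:5][C@@H](C=O)[C@@H]1C(F)(F)F.[N:9]#[N:7]`, and look at the two carbons where the rings meet. C8 carries a methyl group, and its neighbour in the all-carbon bridge carries a trifluoromethyl group. C5 carries a hydrogen, and its neighbour in that bridge carries a formyl group. C4, next to C5, carries a hydrogen as well, and N2 carries no substituent.

The step drawn here, read from left to right, is a retro-Diels-Alder loss of dinitrogen from the bicyclic adduct of an azine and an alkene.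

On the left stands a single molecule in which three bridges of two atoms each link C8 and C5: N2 with C4, N7 with N9, and the two substituted carbons. N2 and C4 share a double bond, and so do N7 and N9. On the right stand two molecules. One is dinitrogen, `[N:9]#[N:7]`, built from N7 and N9 alone. The other is `C[C:8]1=[N:2][CH:4]=[CH:5][C@@H](C=O)[C@@H]1C(F)(F)F`, a six-membered ring with N2 as its one nitrogen atom. Neither side carries a formal charge.

Two bonds break: C8-N7 and N9-C5. These two cuts free the nitrogen bridge at both of its ends. No bond on the right links atoms that stood unbonded on the left. The changes elsewhere lie between atoms already joined. C8-N2 rises to a double bond. C5-C4 rises to a double bond. C4-N2 drops to a single bond. N7-N9 rises to a triple bond.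

Each reaction energy is taken between the separate, relaxed molecules of the two sides; electronic energies in the gas phase are used throughout; one set of geometries, optimised at B3LYP-D3(BJ)/def2-SVP, serves both levels. This step's reaction energy reads -34.7 kcal/mol at B3LYP-D3(BJ)/def2-SVP and -40.8 kcal/mol at B3LYP-D3(BJ)/def2-TZVP: the reaction energy shifts by -6.1 kcal/mol. For this class (538 counted steps), the median shift is -5.9 kcal/mol and eight of ten fall between -6.4 kcal/mol and -5.3 kcal/mol; this step, one of those counted, lies inside that span. As to a further step of the class, its reaction energy at B3LYP-D3(BJ)/def2-SVP less 5.9 kcal/mol stands for the one at B3LYP-D3(BJ)/def2-TZVP, allowing 0.6 kcal/mol, as far as that span reaches from the median; such a margin covers the move from one level to the other and says nothing of the error left at the second. This step by the rule: -34.7 kcal/mol less 5.9 kcal/mol comes to -40.6 kcal/mol, against -40.8 kcal/mol at B3LYP-D3(BJ)/def2-TZVP, a gap of 0.2 kcal/mol, inside the margin.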